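Start with what sits on the reacting atoms. The first partner, `CC(=O)[C:2]#[N+:1][O-:3]`, is a chain of three reacting atoms: C2, N1 and O3. C2 carries an acetyl group, N1 bears the formal positive charge and O3 the formal negative one. The second partner, `C[C:7](C#N)=[CH2:9]`, is an alkene. Its C9 end is a plain methylene, while C7 holds both a methyl group and a cyano group. The product `CC(=O)[C:2]1=[N:1][O:3][C@:7](C)(C#N)[CH2:9]1` is a ring of five atoms in which C7 has become a carbon with four different neighbours, bonded to O3, C9, the methyl group and the cyano group.

Reading the two sides against each other, two bonds form: C2-C9 is a new bond, and O3-C7 is a new bond. The triple bond C2-N1 drops to a double bond, and the double bond C9-C7 drops to a single bond. At the transition state the reacting atoms form a ring of five atoms.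

That leaves the open questions. How high is the barrier? Where on the path does the transition state lie? And do the two new bonds close together, or one after the other?

Some conventions are needed for the walk along the path: the level is B3LYP-D3(BJ)/def2-SVP in the gas phase and the energies are given in electronic energy, unless something else is named; a barrier is counted from the complex of the two partners. For what is counted between the atoms, the bond orders are of Wiberg's kind, in the IAO basis and the charges are IAO charges.

The place to begin is the reactant end, looking at the two gaps that have to close, from the acetyl-bearing carbon to the methylene and from the oxygen to the substituted carbon. In the calculation, at 3% of the stretch of the path in which the bonds change the electronic energy at B3LYP-D3(BJ)/def2-SVP in the gas phase is 10.2 kcal/mol above the complex of the two partners, with C2-C9 at 2.47 Å (bond order 0.08), O3-C7 at 2.81 Å (0.04).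

Next comes the top of the climb. According to the computed path, the transition state lies at 25% of the stretch of the path in which the bonds change. The height there is a barrier in electronic energy above the complex of the two partners at B3LYP-D3(BJ)/def2-SVP in the gas phase that comes to 13.8 kcal/mol. A second treatment on the same geometries yields a barrier in electronic energy above the complex of the two partners at ωB97M-V/def2-TZVP//B3LYP-D3(BJ)/def2-SVP in the gas phase that comes to 17.1 kcal/mol.

What does the sequence of the two new bonds look like? As for that, along the path O3-C7 lags behind C2-C9. The midpoints put figures on it: C2-C9 reaches half of its change at 36% of the stretch of the path in which the bonds change, and O3-C7 reaches half of its change at 63% of that stretch.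

What remains is the product end, where the thing to look at is the ring and the same two contacts once more. There, at 98% of the stretch of the path in which the bonds change the electronic energy at B3LYP-D3(BJ)/def2-SVP in the gas phase is 28.3 kcal/mol below the complex of the two partners, with C2-C9 at 1.52 Å (bond order 0.98), O3-C7 at 1.64 Å (0.78).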